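Methyl groups on two nitrogens, a fluorophenyl group on a third nitrogen and a methyl group on one alkyne carbon are what the drawing places at the reacting atoms: `C/[N:5]=[N+:2](\C)[N-:1]c1ccccc1F.C[C:6]#[CH:7]>>C[N:5]1[N:2](C)[N:1](c2ccccc2F)[C:6](C)=[CH:7]1`. As drawn, from left to right, this step is a 1,3-dipolar cycloaddition of an azimine to an alkyne.

The azimine, `C/[N:5]=[N+:2](\C)[N-:1]c1ccccc1F`, is a chain of three nitrogens. N5, at one end of the chain, carries a methyl group and is drawn with a double bond to the central N2. N2 carries the formal positive charge and a second methyl group. N1, at the other end, carries the formal negative charge and the aryl group, a benzene ring with fluorine ortho to the carbon bonded to N1. Neither N5 nor N1 carries a hydrogen. The two ends of the chain therefore bear different groups.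

The alkyne is propyne, `C[C:6]#[CH:7]`. C6 is its internal carbon and carries the methyl group; C7 is its terminal carbon and carries a hydrogen. The two ends of this triple bond also bear different groups, and the reaction as drawn pairs the methyl-bearing nitrogen N5 with the hydrogen-bearing carbon C7, and the aryl-bearing nitrogen N1 with the methyl-bearing carbon C6.

Two bonds form, N5-C7 and N1-C6. N5-N2 drops to a single bond, and the triple bond C7-C6 becomes a double bond. At the saddle point the reacting atoms N5, N2, N1, C6 and C7 form a ring of five atoms.

The product, `CC1=CN(C)N(C)N1c1ccccc1F`, holds a new five-membered ring of three nitrogens and two carbons, with every ring atom keeping its original group and the formal charges of the azimine gone.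

Electronic energies in the gas phase, barriers from the separated molecules; both levels on geometries from B3LYP-D3(BJ)/def2-SVP. From B3LYP-D3(BJ)/def2-SVP to ωB97M-V/def2-TZVP this step's barrier goes from 12.6 kcal/mol to 17.0 kcal/mol: by +4.4 kcal/mol. Eight of ten of the 255 steps of its class computed alike show a move between +3.8 kcal/mol and +7.3 kcal/mol, with a median of +6.0 kcal/mol: this step lies inside that span. For a next step of this class computed alike: add the class's median to the barrier at B3LYP-D3(BJ)/def2-SVP and allow for 2.2 kcal/mol: so near the sum came to the barrier at ωB97M-V/def2-TZVP in eight of ten or more of these steps. Held against this step: the sum, 18.6 kcal/mol, lies 1.6 kcal/mol from the barrier at ωB97M-V/def2-TZVP, 17.0 kcal/mol: inside the allowance.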